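I start from the drawing: `C[C:6](=[CH2:7])[C:9](F)=[CH2:4].Clc1cccc(C[CH:2]=[O:3])c1>>C[C:6]1=[C:9](F)[CH2:4][O:3][C@H:2](Cc2cccc(Cl)c2)[CH2:7]1`. On the left, the chain C7, C6, C9, C4 has two methylene ends, C7 and C4. C6 carries a methyl group, and C9 carries a fluorine. In the aldehyde, C2 bears one hydrogen and a methylene arm leading to a benzene ring with a chlorine on it, and O3 is the carbonyl oxygen. Two new bonds form, C7-C2 and C4-O3, and the product is a six-membered ring holding one oxygen. C6-C9 rises to a double bond, while C2-O3, C7-C6 and C9-C4 each drop to a single bond.

As drawn, from left to right, this step is a hetero-Diels-Alder reaction of a diene with a heterodienophile. The saddle point in question is the exo one, with the reacting atoms in a ring of six.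

The forecaster reasoned that a plain aliphatic aldehyde would offer only a weak orbital match with the diene. It also reasoned that the strong carbonyl pi bond would make this climb harder than an all-carbon cycloaddition with an activated olefin. The forecaster expected the whole step to release energy, since two pi bonds should give way to two sigma bonds. It thought that the gain should stay smaller than for a carbocyclic ring closure, since the carbonyl pi bond should cost more and the diene conjugation would be lost.

To put numbers on this: unless something else is named, an energy here is an electronic energy at ωB97M-V/def2-TZVP on geometries from B3LYP-D3(BJ)/def2-SVP in the gas phase and a barrier is counted from the separated molecules. The calculation arrives at a barrier of 26.3 kcal/mol in electronic energy above the separated molecules at ωB97M-V/def2-TZVP//B3LYP-D3(BJ)/def2-SVP in the gas phase. The blind forecast of 25.0 kcal/mol for the barrier in electronic energy above the separated molecules at ωB97M-V/def2-TZVP//B3LYP-D3(BJ)/def2-SVP in the gas phase lies 1.3 kcal/mol under the calculated value and counts as a hit.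

From that bare figure we move along the kinds of energy. Next in line stands a barrier of 27.9 kcal/mol in electronic energy with zero-point energy above the separated molecules at ωB97M-V/def2-TZVP//B3LYP-D3(BJ)/def2-SVP in the gas phase. After that comes a barrier of 27.2 kcal/mol in enthalpy above the separated molecules at ωB97M-V/def2-TZVP//B3LYP-D3(BJ)/def2-SVP in the gas phase. Going from electronic energy to free energy (harmonic, 1 atm) at B3LYP-D3(BJ)/def2-SVP in the gas phase raises the barrier, counted from the separated molecules, by 15.4 kcal/mol. The saddle point then stands at a barrier of 41.7 kcal/mol in free energy (harmonic, 1 atm) above the separated molecules at ωB97M-V/def2-TZVP//B3LYP-D3(BJ)/def2-SVP in the gas phase. Changing the treatment of the low modes gives a barrier of 42.3 kcal/mol in free energy (low modes after Grimme, 1 atm) above the separated molecules at ωB97M-V/def2-TZVP//B3LYP-D3(BJ)/def2-SVP in the gas phase.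

The standard state of a free energy for dissolved molecules is the fixed reference concentration at which each species is counted. On that footing the figure reads as a barrier of 39.8 kcal/mol in free energy (harmonic, 1 M) above the separated molecules at ωB97M-V/def2-TZVP//B3LYP-D3(BJ)/def2-SVP in the gas phase. The matching Grimme value is a barrier of 40.4 kcal/mol in free energy (low modes after Grimme, 1 M) above the separated molecules at ωB97M-V/def2-TZVP//B3LYP-D3(BJ)/def2-SVP in the gas phase.

Now for where the step leads. The step has a reaction energy that comes to -23.5 kcal/mol in electronic energy between the minima at the two ends of the path at B3LYP-D3(BJ)/def2-SVP in the gas phase. It also has a reaction energy that comes to -24.9 kcal/mol in electronic energy between the minima at the two ends of the path at ωB97M-V/def2-TZVP//B3LYP-D3(BJ)/def2-SVP in the gas phase. The calculation adds a reaction energy that comes to -27.8 kcal/mol in electronic energy between the separate, relaxed molecules of the two sides at ωB97M-V/def2-TZVP//B3LYP-D3(BJ)/def2-SVP in the gas phase. The blind forecast of -18.0 kcal/mol for the reaction energy in electronic energy between the separate, relaxed molecules of the two sides at ωB97M-V/def2-TZVP//B3LYP-D3(BJ)/def2-SVP in the gas phase lies 9.8 kcal/mol over the calculated value.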